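`C[Si:9](C)(C)[N:2](C1CC1)[CH:6]=[O:8]`

Three groups sit on N2 of the reactant in the step drawn as `C[Si:9](C)(C)[N:2](C1CC1)[CH:6]=[O:8]>>C[Si:9](C)(C)[O:8]/[CH:6]=[N:2]/C1CC1`: a trimethylsilyl group bound through Si9, a cyclopropyl group bound through a ring carbon, and a formyl group bound through C6. As drawn, from left to right, this step is a 1,3-shift of a silyl group from nitrogen to oxygen.

The reactant is a neutral formamide with no hydrogen on N2, whose three single bonds run to Si9, to C6 and to the cyclopropyl ring. C6 bears one hydrogen and a double bond to O8, and O8 has C6 as its sole neighbour. Si9 has four neighbours: three methyl groups and N2. No charge is drawn on any atom of either structure. Both sides hold the same atoms, and one molecule goes over into one molecule, with no partner involved.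

Four bonds change between the two sides. The Si9-O8 bond forms, and Si9-N2 breaks. N2-C6 rises to a double bond, and C6-O8 drops to a single bond. N2 and O8 are both bonded to C6 on each side of the reaction, and C6 keeps its hydrogen. No hydrogen moves, the three methyl groups stay on Si9, and the three-membered ring stays on N2, intact as drawn.

New in the product `C[Si:9](C)(C)[O:8]/[CH:6]=[N:2]/C1CC1` are the silicon-oxygen bond and the carbon-nitrogen double bond: O8 now bears the trimethylsilyl group, N2 has only C6 and the cyclopropyl ring as neighbours, and the double bond as drawn has O8 and the ring on opposite sides.

Gas phase, electronic energies, barriers from the reactant at its lowest located minimum; the geometries come from B3LYP-D3(BJ)/def2-SVP. This step's barrier is 21.6 kcal/mol at B3LYP-D3(BJ)/def2-SVP and 19.3 kcal/mol at ωB97M-V/def2-TZVP: it moves by -2.3 kcal/mol. Among the 105 steps of its class computed alike the median move is -2.1 kcal/mol; between -3.5 kcal/mol and -1.5 kcal/mol lie eight of ten: this step lies inside that span. In eight of ten or more of these steps the class's median, added to the barrier at B3LYP-D3(BJ)/def2-SVP, gave the barrier at ωB97M-V/def2-TZVP to within 1.4 kcal/mol: on a next step of the class computed alike allow for that much. On this step itself 21.6 kcal/mol with the median added gives 19.5 kcal/mol, 0.2 kcal/mol from the 19.3 kcal/mol at ωB97M-V/def2-TZVP: within that allowance; without the median added the miss is 2.3 kcal/mol; this step is one of the 105 steps counted.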